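Notes to self on one radical step. The forecaster saw only the structures, the bonds that change, the level, the medium and what was asked, and it saw no number of the calculation. The step as drawn: `c1(CN(C(C)=O)c2[c:5]([cH:2][c:9](NC(=O)C)cc2)SCC2CCCCC2)ccc(cc1C)C.[CH3:6]>>CC(N(C1=[C:5](SCC2CCCCC2)[C@@H:2]([CH3:6])[C:9](C=C1)NC(=O)C)Cc1c(C)cc(C)cc1)=O`

What happens here is an attack of a small carbon radical at a ring carbon of a six-membered aromatic ring.

Reading the drawing first. The six-membered ring of the substrate carries an acetamido group on C9, a thioether sulfur on C5 and a tertiary amide nitrogen on the other ring neighbour of C5. C2 lies between C5 and C9 and carries only hydrogen. The methyl radical brings in C6. C2-C6 forms, and C9-C2 and C5-C2 each drop to a single bond. In the product C2 is bonded to C5, C6, C9 and one hydrogen, and the drawing puts the radical on C9.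

Now the forecast. The forecaster reasoned that C2 would turn tetrahedral under attack by the methyl radical. The forecaster thought the sulfur on C5 and the acetamido nitrogen on C9 could each offer some stabilisation to the developing radical. The addition should then be somewhat easier than addition to plain benzene. The forecaster judged that the electronic barrier would be slightly below the usual one for methyl adding to an arene. It reasoned that joining two separated species into one would lose translational and rotational entropy, and that this loss would add to the free energy. That sum would give its figure for the barrier. The forecaster reasoned that the reaction would be exothermic in enthalpy, so the transition state should be early and the forming C2-C6 bond should be long there. It mistakenly thought radical stabilisation could shorten that bond very slightly compared with benzene, whereas by the Hammond postulate a more stable product radical favours an earlier transition state and a longer forming bond.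

Now the calculation. Energies are gas-phase free energy (low modes after Grimme, 298 K, 1 atm), counted from the separated molecules. The origin of both energies and geometries is a neural network potential, OrbMol v2.

The addition at C2 has a barrier that comes to 16.4 kcal/mol. The blind guess of 17.0 kcal/mol for the barrier turned out 0.6 kcal/mol too high. A single initial conformer underlies the barrier.

For the step as a whole, the computation yields a reaction energy of -8.3 kcal/mol between the isolated, relaxed molecules of the two sides.

The ring bonds at C2 come next. The calculation finds C9-C2 measuring 1.39 Å at the start of the path and C5-C2 at 1.39 Å at the path's start. Next stand C9-C2 at 1.42 Å at the saddle and C5-C2 at 1.42 Å in the transition structure. Then come C9-C2 at 1.50 Å at the end of the path and C5-C2 at 1.51 Å in the path's last minimum.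

The bond that forms comes now, with C2-C6 at 1.55 Å at the path's product end as the reference. Beside it stands C2-C6 at 2.20 Å in the transition structure. The guess of 2.28 Å for C2-C6 came out 0.08 Å too long. The potential mimics ωB97M-V with def2-TZVPD. The energy of the separated reactants was raised by four tenths of a kcal/mol, a shift fitted to DFT on like steps.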